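`C[C:4]#[N+:5][C-:3](c1cccnc1)[CH:7]=[CH2:1]>>C[C:4]1=[N:5][C:3](c2cccnc2)=[CH:7][CH2:1]1`

`CO[C-:3]([CH:7]=[CH2:1])[N+:5]#[C:4]C>>CO[C:3]1=[CH:7][CH2:1][C:4](C)=[N:5]1`

The pair shown is made of two reactions of a single class: from left to right as drawn, a 1,5-electrocyclisation of a C-vinyl nitrile ylide each time.

The single change between the two structures is the group on C3: a pyridine ring joined through one of its carbons in the 3-pyridyl member, a methoxy group joined through its oxygen in the methoxy member. On the left-hand side of each reaction stands an open-chain nitrile ylide. C4 is triply bonded to N5, N5 is bonded to C3, and C3 is bonded to C7, which is double-bonded to the terminal methylene carbon C1. N5 carries a formal plus charge, C3 a formal minus charge. On the right-hand side stands a neutral five-membered ring. Going round it, the atoms are C1, C4, N5, C3 and C7. The new bond is C4-C1, which closes the ring. C7-C1 drops to a single bond, C3-C7 rises to a double bond, and C4-N5 is drawn triple on the left and double on the right. Both formal charges are gone. In each member the group sits directly on C3, on both sides, so it stands on an atom whose bonds change. Relative to the new bond it is further off: C3 is separated from C4 by N5 and from C1 by C7.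

A reaction energy is, for both members, the difference between the reactant and the product, each at its lowest located minimum, left-hand side subtracted from right-hand side; reactants and products keep the structures optimised at B3LYP-D3(BJ)/def2-SVP, where their harmonic frequencies are computed as well; which member has the lower, that is the more negative, reaction energy is said only for differences above 1.0 kcal/mol; what is compared throughout is the reaction energy at B3LYP-D3(BJ)/def2-SVP in the gas phase; each free energy is that of ideal gases at 1 atm and 298.15 K.

Taken in electronic energy, the reaction energy is -43.3 kcal/mol in the 3-pyridyl member's case and -45.8 kcal/mol in the methoxy member's: the methoxy member is lower in reaction energy by 2.5 kcal/mol.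

The 3-pyridyl member's reaction energy in free energy amounts to -39.8 kcal/mol, the methoxy member's to -41.8 kcal/mol; the methoxy member's reaction energy is the lower of the two, by 2.0 kcal/mol.

On paper, the methoxy member's reaction forwards and the 3-pyridyl member's backwards add up to an exchange, whose energy is the methoxy member's reaction energy less the 3-pyridyl member's.

On going from electronic energy to free energy the reaction energy of the 3-pyridyl member shifts by +3.5 kcal/mol, the one of the methoxy member by +4.0 kcal/mol; with its sign, the difference is -2.5 kcal/mol before and -2.0 kcal/mol after the change, 0.5 kcal/mol apart.

The count for this class covers 112 pairs built from 98 reactions: a reaction energy shifts by 3.9 kcal/mol in the median, a difference by 0.6 kcal/mol (sizes only); eight in ten differences change by 1.1 kcal/mol at most; ranking is possible in electronic energy for 81 pairs: in free energy the ranking comes out the same in 78, opposite in none, too close to call in 3; that count includes this pair.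

Given a further pair from this class, take the difference in free energy to be its value in electronic energy: within 1.1 kcal/mol of that value eight times out of ten; the lower member stays the lower in 78 of 81 pairs that can be ranked; for a single reaction energy the median shift is 3.9 kcal/mol, two times the difference's 0.6 kcal/mol or more; agreement between the two settings is counted; the accuracy of the harmonic treatment is a separate matter.

In this pair the difference changes by 0.5 kcal/mol, within the rule's 1.1 kcal/mol; the methoxy member stays the lower member, in electronic energy and in free energy.

How often such an estimate holds was counted on some computed cases of the class; for further cases it may hold less often.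

B3LYP-D3(BJ)/def2-SVP puts the electronic reaction energies too high: on the same geometries ωB97M-V/def2-TZVP gives -52.7 kcal/mol for the 3-pyridyl member and -54.4 kcal/mol for the methoxy member.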